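The reaction `C[N+:4](=[CH2:8])[CH-:10]/[C:1](C)=[C:3](/Cl)[CH3:7]>>C[N:4]([CH3:8])/[CH:10]=[C:1](/C)[C:3](Cl)=[CH2:7]` requires one bond to be made and one to be broken: H7-C8 forms and H7-C7 breaks. As drawn, from left to right, this step is a [1,6] shift of hydrogen from a methyl group, cis to the dipole on the far carbon of the vinyl group, to the methylene end of a vinyl azomethine ylide, giving an N-methyl-1-aminodiene. In the reactant, C7 is the methyl carbon on C3, which also bears the chlorine, and C8 is the methylene carbon doubly bonded to the positively charged N4. C10, with the formal negative charge, is joined to N4 and to C1, and C1 bears a methyl group and is doubly bonded to C3. H7 thus passes from one end of this chain to the other. In the drawn product, C8 is a methyl carbon on a neutral N4 and C7 is a methylene end. C7-C3 rises to a double bond and C1-C10 rises to a double bond, while C3-C1 drops to a single bond and N4-C8 drops to a single bond.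

How high does the saddle point of this transfer lie? What becomes of that number when the kind of energy changes, when the level of theory changes, and when a solvent model enters? One convention holds for what comes next: unless something else is named, barriers are counted from the reactant at its lowest located minimum and given in electronic energy, in the gas phase, at ωB97M-V/def2-TZVP//B3LYP-D3(BJ)/def2-SVP. The calculation finds a barrier that comes to 6.8 kcal/mol above the reactant at its lowest located minimum, in electronic energy at ωB97M-V/def2-TZVP//B3LYP-D3(BJ)/def2-SVP in the gas phase.

The kinds of energy form a ladder from this starting value. The second rung brings a barrier that comes to 5.2 kcal/mol above the reactant at its lowest located minimum, in electronic energy with zero-point energy at ωB97M-V/def2-TZVP//B3LYP-D3(BJ)/def2-SVP in the gas phase. The third rung is a barrier that comes to 4.4 kcal/mol above the reactant at its lowest located minimum, in enthalpy at ωB97M-V/def2-TZVP//B3LYP-D3(BJ)/def2-SVP in the gas phase. Free energy comes next, with a barrier that comes to 6.2 kcal/mol above the reactant at its lowest located minimum, in free energy (harmonic, 1 atm) at ωB97M-V/def2-TZVP//B3LYP-D3(BJ)/def2-SVP in the gas phase. The treatment of the low modes then gives a barrier that comes to 6.0 kcal/mol above the reactant at its lowest located minimum, in free energy (low modes after Grimme, 1 atm) at ωB97M-V/def2-TZVP//B3LYP-D3(BJ)/def2-SVP in the gas phase. The standard state of a free energy for dissolved species is the reference concentration at which each species is counted. On that footing the harmonic treatment gives a barrier that comes to 6.2 kcal/mol above the reactant at its lowest located minimum, in free energy (harmonic, 1 M) at ωB97M-V/def2-TZVP//B3LYP-D3(BJ)/def2-SVP in the gas phase.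

A second axis is the level of theory, with the geometries held in place. On the geometries optimised at B3LYP-D3(BJ)/def2-SVP, the saddle point's and those of the minima on both sides, the barrier in electronic energy above the reactant at its lowest located minimum in the gas phase comes to 3.6 kcal/mol at B3LYP-D3(BJ)/def2-SVP, 5.6 kcal/mol at B3LYP-D3(BJ)/def2-TZVP, 4.6 kcal/mol at M06-2X/6-31G(d), 6.8 kcal/mol at M06-2X/def2-TZVP and 6.8 kcal/mol at ωB97M-V/def2-TZVP. For one pair of these values, from B3LYP-D3(BJ)/def2-SVP to M06-2X/def2-TZVP//B3LYP-D3(BJ)/def2-SVP the barrier, counted from the reactant at its lowest located minimum, rises by 3.2 kcal/mol; both barriers are in electronic energy in the gas phase.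

Last comes a solvent model: at B3LYP-D3(BJ)/def2-SVP, in electronic energy, the SMD (solvation model based on density) continuum model of acetonitrile in place of the gas phase moves the barrier, counted from the reactant at its lowest located minimum, by 0.0 kcal/mol: the two values count as about the same.

The path ends at the drawn product. The step has a reaction energy that comes to -24.8 kcal/mol between the minima at the two ends of the path, in electronic energy at ωB97M-V/def2-TZVP//B3LYP-D3(BJ)/def2-SVP in the gas phase.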